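Groups at the reacting atoms, straight off the drawing: `CC(=O)[N:1]=[S@:5](C(F)F)[CH2:2][C:3](C)=[CH2:9]>>CC(=O)[N:1]([CH2:9][C:3](C)=[CH2:2])[S:5]C(F)F`. The step drawn here, read from left to right, is a [2,3] rearrangement of an allyl sulfilimine to an N-allyl sulfenamide. On the left stands `[CH2:9]=[C:3](C)[CH2:2][S@:5](=[N:1]C(C)=O)C(F)F`. Its sulfur, S5, carries a difluoromethyl group and the methylene carbon C2, and it is drawn double to N1, the nitrogen with the acetyl group. C2 is joined to C3, the carbon with the methyl group, and C3 is drawn double to the terminal methylene carbon C9. The drawing marks S5 as a stereocentre. On the right stands `[CH2:2]=[C:3](C)[CH2:9][N:1]([S:5]C(F)F)C(C)=O`, where N1 is a nitrogen with three neighbours: the acetyl carbon, S5 and C9. S5 has two neighbours here and carries no stereo mark. The new bond is C9-N1, which joins the nitrogen to the terminal carbon of the carbon-carbon double bond of the left side. C2-S5 is gone, which cuts the three-carbon chain away from sulfur at its other end. The sulfur-nitrogen bond is drawn double on the left and single on the right. C9-C3 drops to a single bond, and C3-C2 rises to a double bond, which puts the terminal methylene at C2 in the product. In this class one molecule becomes another; each reaction energy is the difference between the reactant and the product, each at its lowest located minimum: what the product side has, less what the reactant side has; the geometries, the harmonic frequencies and the energies all come from one level, B3LYP-D3(BJ)/def2-SVP in the gas phase. The correction of this step is +1.8 kcal/mol: its reaction energy is -33.0 kcal/mol in electronic energy and -31.2 kcal/mol with zero-point energy. Every vibration keeps some energy even at absolute zero, its zero-point energy, and the correction is the change of that energy; as many molecules leave as entered, and what changes is how stiff the vibrations are. Across all classes, over 17,607 computed steps in which one molecule becomes another (none larger than 26 non-hydrogen atoms), the middle one of the corrections is 0.0 kcal/mol; four in five stay between -0.9 kcal/mol and +1.9 kcal/mol; without a class to go by, the rule by the count of molecules gives the estimate: the electronic reaction energy itself, with a margin of 1.9 kcal/mol. In this one class 70 steps are counted: median correction +1.1 kcal/mol, four fifths of them between +0.6 kcal/mol and +1.3 kcal/mol; this step's own correction lies over that range. The reaction energy with zero-point energy of a further step of this class is estimated as its electronic reaction energy plus 1.1 kcal/mol, the margin being 0.5 kcal/mol, that range's farthest reach from its median, which covers at least four in five of the counted steps; a margin here is on the correction alone, not on the reaction energy's own accuracy. Worked on this step, the rule by the count of molecules keeps -33.0 kcal/mol; the calculation has -31.2 kcal/mol; the two lie 1.8 kcal/mol apart, inside the count's margin of 1.9 kcal/mol. With the class's median instead, -33.0 kcal/mol plus 1.1 kcal/mol makes -31.9 kcal/mol, 0.7 kcal/mol away from the computed -31.2 kcal/mol, outside the class's margin of 0.5 kcal/mol; the nearer estimate is the class's. Oxidised sulfur needs a larger basis than def2-SVP. With the geometries unchanged, a better level, ωB97M-V/def2-TZVP, gives this step an electronic reaction energy of -25.9 kcal/mol.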